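How high is the barrier to turning the amide bond in this molecule? Here is the drawing: `N#Cc1cccc[c:4]1[NH:6][C:7](=[O:2])[CH2:3][CH2:1]N1CCc2ccccc2C1`. What happens here is a rotation about the carbon-nitrogen bond of an N-aryl amide. The bond in question joins the carbonyl carbon C7 to the amide nitrogen N6, and every other bond stays in place throughout. The source of both geometries and energies is a neural network potential, OrbMol v2. Take the nitrogen end first: N6 carries the hydrogen H6 and a benzene ring through C4, and the ring carbon beside C4 holds a cyano group. At the carbonyl end, C7 carries the oxygen O2 and a chain of methylene carbons, C3 then C1, which runs out to the nitrogen of a saturated ring fused to a second benzene ring. Start and end are drawn alike, with the same atoms bonded in the same order, and the sketch leaves the shape open. Which neighbour of N6 faces O2 at each end? How far does C7-N6 stretch on the way over? Does N6 keep its neighbours in one plane? Do the benzene ring on N6 and the chain on C7 hold still meanwhile? And what does the end of the turn cost against the start?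

Begin with the neighbours of N6. C4 and H6 trade places: C4 is on the side of O2 at the start, H6 at the end. A torsion for each neighbour tracks the exchange. The torsion angle O2-C7-N6-H6 runs from about 180° through 69° at the saddle point to about 10°. At the transition state the torsion angle O2-C7-N6-C4 comes to -69°; it is about 0° at the start and about 175° at the end. At the saddle point C4 and H6 straddle the carbonyl plane and lean toward O2. Next come the bond itself and the atoms around it. C7-N6 is 1.38 Å at the start, 1.45 Å at the transition state and 1.38 Å at the end. The sum of the three bond angles at N6 is 360° at the start, about 345° in the transition state and 358° at the end. C7-O2 is 1.21 Å at the start, 1.20 Å in the transition state and 1.21 Å at the end. Now look outward from the amide. A turn about C4-N6 comes with the motion, and the group joined through C7-C3 turns as well. The torsion N6-C7-C3-C1 is about 140° at the start, 177° at the saddle point and about 140° at the end.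

The energies come last. Counting starts at the first minimum, with gas-phase electronic energy. The forward turn takes a 16.4 kcal/mol barrier. A single initial conformer lies behind the barrier. The second minimum sits 3.6 kcal/mol above the first, which leaves 12.8 kcal/mol for the reverse step. The potential imitates ωB97M-V/def2-TZVPD. The path walked here is a single route over the top. Just one of the two ways over the top was computed.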